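`C[C@@H:6]1[CH:9]=[C:5](c2ccccn2)[CH2:3][C:4]1=[O:2]`

Let us start with what is drawn on the board. The reactant is a ketone in a ring of five atoms, and that ring carries a pyridyl group. Going round with the labels, C4 is the carbonyl carbon and bears O2. One neighbour of C4 is C6, which carries a methyl group and one hydrogen. The other neighbour is C3, a plain methylene. C3 is bonded to C5, the carbon with the pyridyl group, and C5 is doubly bonded to C9, which closes the ring back to C6. So C4 is flanked by two saturated carbons, and each of these sits next to the C9-C5 double bond.

Here is the step, labels and all: `C[C@@H:6]1[CH:9]=[C:5](c2ccccn2)[CH2:3][C:4]1=[O:2]>>C/[CH:6]=[CH:9]/[C:5](c1ccccn1)=[CH2:3].[C-:4]#[O+:2]`. As drawn, from left to right, this step is a cheletropic loss of carbon monoxide from a cyclic ketone to a diene. Reading across the arrow, C6-C4 breaks and C3-C4 breaks, and C4 leaves with O2 as carbon monoxide. C4-O2 rises to a triple bond. In the remaining chain, C6-C9 rises to a double bond and C5-C3 rises to a double bond, while C9-C5 drops to a single bond. C6 keeps its methyl group, C5 keeps its pyridyl group, and C3 is now a methylene end of the diene. So two bonds break and none forms.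

What should we look for on the path? We have a forecast in hand, made from the structures alone. The forecaster pictured one pericyclic event, with a single transition state and no intermediate. The forecaster reasoned that two strong carbon-carbon sigma bonds would have to stretch substantially before the diene conjugation and the carbon monoxide triple bond could pay for them. The pyridyl group on C5 should stabilize the forming diene only modestly. The forecaster concluded that nothing here would lower the barrier dramatically, and it guessed a figure for the barrier. The forecaster thought C6-C4 would be the weaker ring bond because C6 was a secondary center. Partial cleavage there should build electron density along C6-C9-C5, where the pyridyl group could delocalize it. Cleavage at C3 would place that character away from the pyridyl group. The forecaster concluded that C6-C4 would lengthen ahead of C3-C4 within one event. Bond breaking and bond making should be balanced, and the forecaster expected the transition state near the middle of the path.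

Now we walk the path from the reactant end. Two conventions go on the board. Barriers are counted from the minimum at the reactant end of the path; unless something else is named they are given in electronic energy, in the gas phase, at B3LYP-D3(BJ)/def2-SVP. By bond order is meant the Wiberg bond order in the IAO basis.

Our eye goes to the two bonds that hold C4 in the ring. Where do they stand on the climb? 26% into the stretch of the path in which the bonds change, the electronic energy at B3LYP-D3(BJ)/def2-SVP in the gas phase stands at 35.7 kcal/mol above the minimum at the reactant end of the path; C6-C4 is 1.92 Å long (bond order 0.70), C3-C4 is 1.67 Å long (0.86).

Next we look for the top of the profile. How far along does it come? The transition state lies at 54% of the stretch of the path in which the bonds change. As for the character of that saddle point, the blind forecast that the transition state would be central holds: judged by how far the bond changes have come, the transition state is central.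

How high is the top? The calculation finds a 52.0 kcal/mol barrier in electronic energy above the minimum at the reactant end of the path at B3LYP-D3(BJ)/def2-SVP in the gas phase. Beside it we write a 55.0 kcal/mol barrier in electronic energy above the minimum at the reactant end of the path at ωB97M-V/def2-TZVP//B3LYP-D3(BJ)/def2-SVP in the gas phase. The blind forecast of 48.0 kcal/mol for the barrier in electronic energy above the minimum at the reactant end of the path at B3LYP-D3(BJ)/def2-SVP in the gas phase lies 4.0 kcal/mol under the calculated value. Counting humps on the profile, the blind forecast that the path would run in one stage holds: the path runs in one stage.

Now the two ring bonds, each on its own. Where does each reach its midpoint? C6-C4 is half changed at 45% of the stretch of the path in which the bonds change, and C3-C4 is half changed at 53% of that stretch. Turning to their sequence, the blind forecast that C6-C4 would change before C3-C4 along the path has the numbers leaning in its favor: they put C6-C4 ahead, though not by enough on every measure for a firm call.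

We go on over the top and look at the same two bonds once more, at a point behind the saddle. How far apart are C4 and its two neighbours there? 97% into the stretch of the path in which the bonds change, the electronic energy at B3LYP-D3(BJ)/def2-SVP in the gas phase stands at 37.6 kcal/mol above the minimum at the reactant end of the path; C6-C4 is 2.66 Å long (bond order 0.05), C3-C4 is 2.63 Å long (0.07). The point at 97% of that stretch is not the path's end: its energy stands 7.4 kcal/mol above the minimum at the product end of the path. The calculation gives a reaction energy in electronic energy between the minima at the two ends of the path at B3LYP-D3(BJ)/def2-SVP in the gas phase that comes to 30.2 kcal/mol.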